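Let us start with what the drawing tells us. The diene `Cl[C:8]1=[CH:3]CC[CH:1]=[CH:9]1` is a six-membered ring, and its chlorine sits on C8, one of the two inner carbons of the diene unit; C9 beside it bears only hydrogen. The ends of that unit, C3 and C1, are each joined to a methylene group of the ring. The partner `O=[N+]([O-])[CH:6]=[CH2:2]` has its nitro group on C6, while C2 is a plain methylene end.

Now we read the product, `O=[N+]([O-])[C@@H:6]1[CH2:2][C@H:3]2CC[C@@H:1]1[CH:9]=[C:8]2Cl`. C3-C2 forms and C1-C6 forms, so the nitro-bearing carbon ends up next to C1 and the methylene end next to C3, the carbon adjacent to the chlorine-bearing C8. C3-C8 drops to a single bond, C9-C1 drops to a single bond, C2-C6 drops to a single bond, and C8-C9 rises to a double bond. At the saddle point the reacting atoms form a ring of six atoms, and the approach is endo.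

What do we want to know? How high is the climb to that saddle point, and how does the number change with the level we quote it at? Before any energy goes on the board we fix our convention: the level is B3LYP-D3(BJ)/def2-SVP in the gas phase and the energies are given in electronic energy, unless something else is named; a barrier is counted from the separated molecules.

The optimised structures themselves yield a barrier of 6.5 kcal/mol in electronic energy above the separated molecules at B3LYP-D3(BJ)/def2-SVP in the gas phase. For the product side we write down a -42.6 kcal/mol reaction energy in electronic energy between the separate, relaxed molecules of the two sides at B3LYP-D3(BJ)/def2-SVP in the gas phase.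

Next we change only the basis set, as a single point on those geometries, and obtain a barrier of 6.8 kcal/mol in electronic energy above the separated molecules at B3LYP-D3(BJ)/6-31G(d)//B3LYP-D3(BJ)/def2-SVP in the gas phase. As for the shift, going from B3LYP-D3(BJ)/def2-SVP to B3LYP-D3(BJ)/6-31G(d)//B3LYP-D3(BJ)/def2-SVP, in electronic energy in the gas phase, moves the barrier, counted from the separated molecules, by 0.3 kcal/mol, which counts as about the same. The reaction energy here is a -41.9 kcal/mol reaction energy in electronic energy between the separate, relaxed molecules of the two sides at B3LYP-D3(BJ)/6-31G(d)//B3LYP-D3(BJ)/def2-SVP in the gas phase.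

Then comes the third level, again as single points, with a barrier of 15.8 kcal/mol in electronic energy above the separated molecules at ωB97X-D/def2-TZVP//B3LYP-D3(BJ)/def2-SVP in the gas phase. Its product side shows a -41.8 kcal/mol reaction energy in electronic energy between the separate, relaxed molecules of the two sides at ωB97X-D/def2-TZVP//B3LYP-D3(BJ)/def2-SVP in the gas phase. For the barrier, going from B3LYP-D3(BJ)/def2-SVP to ωB97X-D/def2-TZVP//B3LYP-D3(BJ)/def2-SVP, in electronic energy in the gas phase, raises the barrier, counted from the separated molecules, by 9.3 kcal/mol.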